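Look at the reacting carbon as drawn in `CCOC(=O)C[C@@:9]1([Cl:8])[N:1]=[N:5]1>>CCOC(=O)C[C:9][Cl:8].[N:1]#[N:5]`: C9 carries the chlorine Cl8 and a methylene group, and that methylene is bonded to the carbonyl carbon of an ethyl ester. As drawn, from left to right, this step is a loss of dinitrogen from a diazirine to a carbene. The reactant has a three-membered ring of one carbon and two nitrogens. Its ring atoms are C9, N1 and N5, and N1 and N5 are joined by a double bond. Neither nitrogen carries anything beyond its ring bonds. C9 has four single bonds, to N1, N5, Cl8 and the methylene carbon, and it bears no hydrogen. Nothing in the drawing carries a formal charge, on either side of the arrow. The ethyl group, the ester oxygens, the carbonyl carbon and the methylene with its two hydrogens are drawn identically on both sides, and no bond to hydrogen changes. C9-Cl8 is drawn as a single bond on both sides. Two bonds break, C9-N1 and C9-N5, and both of them are ring bonds at C9. The third ring bond, N1-N5, stays and rises to a triple bond. No bond forms between atoms that were unconnected in the reactant. One molecule gives two: N1 and N5 leave as dinitrogen, a neutral molecule with nothing else on it, and the ring is gone. C9 now bears just two groups, Cl8 and the methylene, and that is the carbene centre.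
Counted from the reactant at its lowest located minimum: electronic energies, gas phase, geometries from B3LYP-D3(BJ)/def2-SVP throughout. The barrier of this step: 37.5 kcal/mol at M06-2X/def2-TZVP; 35.4 kcal/mol at ωB97M-V/def2-TZVP; the move, -2.1 kcal/mol. Over 56 steps of the class, computed alike, that change has a median of -2.1 kcal/mol; its middle eight tenths run from -2.4 kcal/mol to -1.8 kcal/mol: this step lies inside that span. For a next step of this class computed alike: add the class's median to the barrier at M06-2X/def2-TZVP and allow for 0.3 kcal/mol: in eight of ten or more of these steps the sum lay that near the barrier at ωB97M-V/def2-TZVP. On this step itself 37.5 kcal/mol with the median added gives 35.4 kcal/mol, 0.0 kcal/mol from the 35.4 kcal/mol at ωB97M-V/def2-TZVP: within that allowance; taken as it is, the barrier at M06-2X/def2-TZVP misses that at ωB97M-V/def2-TZVP by 2.1 kcal/mol; this step is itself among the 56 steps counted.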